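The forecaster had before it the drawn structures of two molecules and of their adduct, the list of bonds that change, and the level and medium of the calculation. It had no geometry, no energy and no orbital of either molecule. To fix the names, partner A is `[CH2-:4][N+:7]#[C:8]C(C)(C)C`, which bears C4, N7 and C8, and partner B is `[CH:3]1=[CH:1]C1`, which bears C1 and C3. As drawn, C4 is a methylene end with a formal negative charge, N7 bears the formal positive charge, and C8 carries the tert-butyl group. In the product `CC(C)(C)[C:8]1=[N:7][CH2:4][C@H:3]2C[C@@H:1]12` a five-membered ring with a carbon-nitrogen double bond shares the C1-C3 edge with the three-membered ring. The bonds C8-C1 and C4-C3 form.

The forecaster reasoned that the filled frontier orbital of partner A would steer the addition and, probably mistakenly, that this orbital would be concentrated on C4 (in such a nitrile ylide it is usually largest on the nitrile carbon, C8). It therefore expected the link from C4 to C3 to be the more advanced one at the saddle point. The tert-butyl group on C8 was thought to hold that end back, and the ring hydrogens near C1 were expected to add to the effect. The forecaster concluded that C8-C1 should be the longer of the two contacts. As to the barrier, the forecaster argued that pyramidalising C1 and C3 should pay well and that partner A should be very reactive. The costs that it pictured were the bending of partner A and the nearness of the tert-butyl group. Counting from the complex, the forecaster expected a low barrier. From a low barrier and a strongly exergonic ring closure it inferred that the transition state should look like the partners and should have long forming bonds.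

The geometry of the saddle point comes up before any energy. The optimised structure has C8-C1 at 2.50 Å at the transition state, and the forecast of 2.65 Å for C8-C1 is 0.15 Å longer than the calculated value and counts as a hit. The other contact appears as C4-C3 at 2.63 Å; here the forecast of 2.22 Å for C4-C3 is 0.41 Å shorter than the calculated value. For the pair, C8-C1 at the transition state, 2.50 Å, is shorter than C4-C3, 2.63 Å. The forecast that C8-C1 would be the longer contact does not hold.

How far the bonding has come is a separate question from distance, and it needs a definition: by bond order is meant the Wiberg bond order in the IAO basis, by charge the IAO charge, at B3LYP-D3(BJ)/def2-SVP. On that scale C8-C1 has made 16% of its change in bond order at the transition state, and C4-C3 has made 15% of its change in bond order. The bond within partner B retains a C1-C3 bond order of 1.74. Concerning the place of the saddle point along the path, the blind forecast that the transition state would be early holds: this is an early transition state.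

The energy is left. A convention applies: barriers are counted from the complex of the two partners; unless something else is named they are given in free energy (harmonic, 1 M), in the gas phase, at PBE0-D3(BJ)/def2-TZVP//B3LYP-D3(BJ)/def2-SVP. The calculation yields a barrier in free energy (harmonic, 1 M) above the complex of the two partners at PBE0-D3(BJ)/def2-TZVP//B3LYP-D3(BJ)/def2-SVP in the gas phase that comes to 4.4 kcal/mol. The blind forecast of 9.0 kcal/mol for the barrier in free energy (harmonic, 1 M) above the complex of the two partners at PBE0-D3(BJ)/def2-TZVP//B3LYP-D3(BJ)/def2-SVP in the gas phase lies 4.6 kcal/mol over the calculated value.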